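`c1ccc([C:5]#[N+:8][N-:2][CH:1]=[O:7])cc1`

The bonds to settle are C5-O7, N2-C1, C5-N8 and C1-O7: which of them are made, and which are broken? The reaction as drawn is `c1ccc([C:5]#[N+:8][N-:2][CH:1]=[O:7])cc1>>c1ccc(-[c:5]2[o:7][cH:1][n:2][n:8]2)cc1`.

The step drawn here, read from left to right, is a ring closure of an N-acyl nitrile imine to a 1,3,4-oxadiazole.

What does the reactant hold? The reactant, `[O:7]=[CH:1][N-:2][N+:8]#[C:5]c1ccccc1`, is an open chain of five heavy atoms in the sequence C5, N8, N2, C1, O7, with a phenyl group on C5. C5 is joined to N8 by a triple bond. N8 bears a formal positive charge and N2 a formal negative charge. C1 carries one hydrogen and is joined to N2 by a single bond and to O7 by a double bond. O7 ends the chain and bears nothing further.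

Which bond is new? C5-O7 forms, and it joins the two ends of the chain. It is the one new bond of the step, and as drawn no bond breaks outright.

Which bonds change their order? C5-N8 drops from a triple bond to a double bond. N2-C1 rises to a double bond. C1-O7 drops to a single bond. The bond between the two nitrogen atoms stands in both structures.

What is new in the product? The product, `c1ccc(-[c:5]2[n:8][n:2][cH:1][o:7]2)cc1`, has a five-membered ring, closed through O7, which now bears C5 and C1. C5 keeps the phenyl group and C1 its hydrogen, and N2 and N8 bear no formal charge.

Counted from the reactant at its lowest located minimum; in this class one molecule passes through the saddle point; all at B3LYP-D3(BJ)/def2-SVP in the gas phase, the geometries and harmonic frequencies too.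

Zero-point energy is what a molecule's vibrations keep at absolute zero; a barrier takes in its change from starting point to saddle point.

This reaction's barrier: 6.6 kcal/mol in electronic energy, 6.2 kcal/mol with zero-point energy; the correction is -0.4 kcal/mol.

In the 97 reactions counted for this class the median correction is -0.4 kcal/mol, four in five from -0.5 kcal/mol to -0.3 kcal/mol.

Among these reactions a correction of -0.4 kcal/mol brought the electronic barrier to the one with zero-point energy, within a margin of 0.1 kcal/mol, in at least four cases in five.

6.6 kcal/mol less 0.4 kcal/mol leaves 6.2 kcal/mol; computed: 6.2 kcal/mol; the gap, 0.0 kcal/mol, lies inside the margin.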